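What could the forecaster see? It had the drawn reaction: `C[N+:7](=[CH2:4])[CH2-:5].C[C:3]#[C:9]c1cccc(F)c1>>C[N:7]1[CH2:4][C:3](C)=[C:9](c2cccc(F)c2)[CH2:5]1`. It had no number from any calculation, neither an energy nor a distance nor a charge. As drawn, from left to right, this step is a 1,3-dipolar cycloaddition of an azomethine ylide to an alkyne. Partner A is `[CH2:4]=[N+:7]([CH2-:5])C`, which bears C4, C5 and N7, and partner B is `C[C:3]#[C:9]c1cccc(F)c1`, which bears C3 and C9.

What can be read off the drawing? In partner A, N7 carries a methyl group and stands between the two methylene ends, C4 and C5. In partner B, C3 carries a methyl group and C9 carries a fluorophenyl ring, with the fluorine meta to the alkyne. Two bonds form, C4-C3 and C5-C9, and a five-membered ring closes around N7. The product as drawn has a double bond between C3 and C9, and the C4-N7 double bond has dropped to a single bond.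

How high should the barrier be? The forecaster reasoned that a dipole with bare methylene ends would be small and highly nucleophilic. It argued that a high-lying occupied orbital would interact strongly with the empty orbital of the alkyne. The forecaster judged that the aryl group would lower that empty orbital only somewhat. It expected the methyl on C3 to be mildly donating. The forecaster expected a barrier somewhat above that of the unsubstituted alkyne.

How long should the two new bonds be at the saddle point? The forecaster reasoned that negative character would build on the alkyne carbon under no attack. It thought that the aryl group on C9 would stabilise such character better than the methyl on C3. The forecaster concluded that C4-C3 should be the shorter bond at the transition state, and that C5-C9 should stand at a greater distance. And where on the path should that point lie? The forecaster expected an early transition state, since two strong sigma bonds would form in a strongly exothermic step.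

What has to be settled before any length is read? The question is whether one saddle point joins the two ends of the path. The path runs in one stage, and the saddle point has a single imaginary frequency of 242i cm-1.

Now the distances at that point. The optimised structure has a C4-C3 distance of 2.43 Å at the transition state; the forecast of 2.22 Å for C4-C3 proved 0.21 Å too short. At the other end of the alkyne lies a C5-C9 distance of 2.62 Å, and the forecast of 2.36 Å for C5-C9 proved 0.26 Å too short. What is the end point of those distances? The path closes with a C4-C3 distance of 1.51 Å at the product end of the path and a C5-C9 distance of 1.51 Å.

A distance leaves open how much bonding exists at that geometry. Bond orders are Wiberg bond orders in the IAO basis and charges are IAO charges, at B3LYP-D3(BJ)/def2-SVP. The new bonds show a bond order of 0.22 for C4-C3 at the transition state and a bond order of 0.15 for C5-C9. The bonds already present in the partners show a bond order of 1.32 for C4-N7, a bond order of 2.52 for C3-C9 and a bond order of 1.39 for N7-C5. How far along the path does that place the saddle point? The two forming bonds have made 18% of their change in bond order on average, and the blind forecast that the transition state would be early holds: this is an early transition state.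

Which pair of orbitals lies nearer in energy, and which way does charge move? The gap from the HOMO of partner B to the LUMO of partner A at B3LYP-D3(BJ)/def2-SVP, 6.4 eV, is larger than the gap from the HOMO of partner A to the LUMO of partner B at B3LYP-D3(BJ)/def2-SVP, 3.1 eV. At the saddle point itself, partner A has given up 0.18 e of charge at the transition state, and partner B has taken up 0.18 e of charge at the transition state.

What does it cost the partners to reach this geometry, and what do they get back? Any energy needs its terms stated: the level is M06-2X/def2-TZVP//B3LYP-D3(BJ)/def2-SVP in the gas phase, the energies are given in electronic energy and a barrier is counted from the separated molecules, unless something else is named. The electronic distortion energy of partner B at B3LYP-D3(BJ)/def2-SVP in the gas phase, 6.5 kcal/mol, is larger than that of partner A, 3.9 kcal/mol. Against these costs stands an electronic interaction energy of -12.7 kcal/mol between the two distorted partners at the transition state at B3LYP-D3(BJ)/def2-SVP in the gas phase.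

How high, then, is the climb? Starting from the complex of the two partners, the calculation finds a barrier that comes to 5.5 kcal/mol in electronic energy above the complex of the two partners at M06-2X/def2-TZVP//B3LYP-D3(BJ)/def2-SVP in the gas phase. Counted from the separated molecules, the path has a barrier that comes to 1.1 kcal/mol in electronic energy above the separated molecules at M06-2X/def2-TZVP//B3LYP-D3(BJ)/def2-SVP in the gas phase. The blind forecast of 11.5 kcal/mol for the barrier in electronic energy above the separated molecules at M06-2X/def2-TZVP//B3LYP-D3(BJ)/def2-SVP in the gas phase proved 10.4 kcal/mol too high.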